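The hydroxymethyl member: `OC[C:9]([CH2:4][O:8][CH:5]=[CH2:1])=[CH2:3]>>OC[C:9](=[CH2:4])[CH2:3][CH2:1][CH:5]=[O:8]`. The 1,3-dioxolan-2-yl member: `C1COC([C:9]([CH2:4][O:8][CH:5]=[CH2:1])=[CH2:3])O1>>C1COC([C:9](=[CH2:4])[CH2:3][CH2:1][CH:5]=[O:8])O1`. The two reactions shown share their class: either one, taken from left to right as drawn, is a Claisen-type [3,3]-sigmatropic rearrangement of an allyl vinyl or allyl aryl ether, sulfide or amine.

What stays the same in both members is the working part of the molecule: a chain of six labelled atoms, C1, C5, O8, C4, C9 and C3. On the left-hand side, O8 is an ether oxygen between a vinyl group, made up of C5 and C1, and a methylene, C4, attached to C9. C9 also carries a terminal methylene, C3. On the right-hand side stands an aldehyde, with C5 as its carbonyl carbon and O8 as its oxygen. C1 and C3 link C5 to C9, and C4 is the terminal methylene on C9.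

The right-hand side has a new bond, C1-C3, and O8-C4 is lost. C5-O8 rises to a double bond, and so does C4-C9. C1-C5 drops to a single bond, and so does C9-C3.

The one changed group sits on C9 on both sides, directly on an atom whose bonds change. The hydroxymethyl member has a hydroxymethyl group there. The 1,3-dioxolan-2-yl member has a five-membered ring with two oxygens, attached through the carbon between them.

Neither kind of energy has structures of its own: structures and harmonic frequencies are those of B3LYP-D3(BJ)/def2-SVP; a reaction energy is, for both members, the difference between the reactant and the product, each at its lowest located minimum, left-hand side subtracted from right-hand side; two reaction energies within 1.0 kcal/mol of each other are too close to call; otherwise the more negative one is named as the lower; neither the level nor the medium changes: each number is a reaction energy at B3LYP-D3(BJ)/def2-SVP in the gas phase; each free energy is that of ideal gases at 1 atm and 298.15 K. The hydroxymethyl member's reaction energy in electronic energy amounts to -20.1 kcal/mol, the 1,3-dioxolan-2-yl member's to -18.8 kcal/mol; the difference comes to 1.3 kcal/mol, and the lower value belongs to the hydroxymethyl member. Taken in free energy, the reaction energy is -19.7 kcal/mol in the hydroxymethyl member's case and -17.4 kcal/mol in the 1,3-dioxolan-2-yl member's: a difference of 2.3 kcal/mol, and the hydroxymethyl member lies lower. The 1,3-dioxolan-2-yl member's reaction energy less the hydroxymethyl member's equals the energy of an exchange on paper, in which the 1,3-dioxolan-2-yl member's reaction runs forwards and the hydroxymethyl member's backwards. Between electronic energy and free energy the shifts in reaction energy are +0.4 kcal/mol for the hydroxymethyl member, +1.4 kcal/mol for the 1,3-dioxolan-2-yl member; the difference reads +1.3 kcal/mol in electronic energy and +2.3 kcal/mol in free energy and so changes by 1.0 kcal/mol. In this class, where 1,477 pairs of 1,515 reactions are counted, signs aside, the median is 0.7 kcal/mol for a reaction energy's shift and 0.6 kcal/mol for a difference's change, and 1.2 kcal/mol bounds the change in eight pairs out of ten; a lower member can be named in electronic energy in 1,083 pairs: in free energy the same member is lower in 939, the other in none, and the call is too close in 144; this pair is part of that count. Looking ahead to the next pair of this class, no correction is applied: the difference in electronic energy is taken over in free energy, and eight times out of ten that misses by 1.2 kcal/mol or less; the ranking is kept in 939 of 1,083 ranked pairs; the 0.6 kcal/mol of a difference compares with 0.7 kcal/mol for a reaction energy on its own: larger, though not double; the 1.2 kcal/mol reflects how the differences scatter, not how accurate the harmonic treatment is. Carried over unchanged, this pair's difference would be off by 1.0 kcal/mol, within the 1.2 kcal/mol allowed; and the hydroxymethyl member keeps the lower reaction energy from electronic energy to free energy.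

How often such an estimate holds was counted on some computed cases of the class; for further cases it may hold less often.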